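`C1CC1[C:5]([O:6][CH2:3][C:8]#[CH:9])=[CH2:2]`

Let us start with what is drawn on the board. C5 carries the cyclopropyl ring, O6 and a double bond to the methylene end C2. O6 runs on to the methylene C3, and C3 is joined to C8, the inner carbon of a terminal alkyne whose other end is C9. We write the step out: `C1CC1[C:5]([O:6][CH2:3][C:8]#[CH:9])=[CH2:2]>>C1CC1[C:5](=[O:6])[CH2:2][CH:9]=[C:8]=[CH2:3]`.

The step drawn here, read from left to right, is a propargyl Claisen-type [3,3]-sigmatropic rearrangement to an allene.

Reading the two sides, we see that C2-C9 forms and O6-C3 breaks. At the transition state the reacting atoms form a ring of six atoms: C2, C5, O6, C3, C8 and C9. On the right-hand side, C5-O6 has risen to a double bond and C2-C5 has dropped to a single bond. C3-C8 gains double-bond character. C8-C9, triple on the left, is double on the right, and C9, C8 and C3 now make the allene.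

What would one guess from these structures alone? The forecaster expected the linear alkyne to make this climb harder than an alkene in the same place would. The forecaster reasoned that trading a carbon-oxygen single bond and a carbon-carbon double bond for a strong carbonyl and a new carbon-carbon single bond should drive the step. It expected the step to run downhill overall. It also expected the allene to cost some of that gain. Conjugation of the cyclopropyl ring with the new carbonyl should add a bit of extra stabilization.

Now we need a convention for the numbers. What follows is electronic energy at ωB97M-V/def2-TZVP on geometries from B3LYP-D3(BJ)/def2-SVP in the gas phase wherever nothing else is named, with each barrier counted from the reactant at its lowest located minimum. For the climb, the calculation gives a barrier of 30.1 kcal/mol in electronic energy above the reactant at its lowest located minimum at ωB97M-V/def2-TZVP//B3LYP-D3(BJ)/def2-SVP in the gas phase. The blind forecast of 28.0 kcal/mol for the barrier in electronic energy above the reactant at its lowest located minimum at ωB97M-V/def2-TZVP//B3LYP-D3(BJ)/def2-SVP in the gas phase came out 2.1 kcal/mol too low.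

Next we ask where the count starts. Taken along the path, the climb comes to a barrier of 30.1 kcal/mol in electronic energy above the minimum at the reactant end of the path at ωB97M-V/def2-TZVP//B3LYP-D3(BJ)/def2-SVP in the gas phase.

Now we turn to the level of theory. On the geometries optimised at B3LYP-D3(BJ)/def2-SVP, the saddle point's and those of the minima on both sides, the barrier in electronic energy above the reactant at its lowest located minimum in the gas phase comes to 26.0 kcal/mol at B3LYP-D3(BJ)/def2-SVP, 23.4 kcal/mol at B3LYP-D3(BJ)/6-31G(d), 25.4 kcal/mol at B3LYP-D3(BJ)/def2-TZVP, 25.2 kcal/mol at PBE0-D3(BJ)/def2-TZVP and 30.1 kcal/mol at ωB97M-V/def2-TZVP. We take the shifts one at a time. Going from B3LYP-D3(BJ)/def2-SVP to B3LYP-D3(BJ)/6-31G(d)//B3LYP-D3(BJ)/def2-SVP, in electronic energy in the gas phase, lowers the barrier, counted from the reactant at its lowest located minimum, by 2.6 kcal/mol. Next, going from B3LYP-D3(BJ)/def2-SVP to B3LYP-D3(BJ)/def2-TZVP//B3LYP-D3(BJ)/def2-SVP, in electronic energy in the gas phase, moves the barrier, counted from the reactant at its lowest located minimum, by 0.6 kcal/mol, which counts as about the same. And going from B3LYP-D3(BJ)/def2-SVP to PBE0-D3(BJ)/def2-TZVP//B3LYP-D3(BJ)/def2-SVP, in electronic energy in the gas phase, moves the barrier, counted from the reactant at its lowest located minimum, by 0.8 kcal/mol, which counts as about the same.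

Where does the step lead? We start with a -27.7 kcal/mol reaction energy in electronic energy between the minima at the two ends of the path at B3LYP-D3(BJ)/def2-SVP in the gas phase. We then have a -26.3 kcal/mol reaction energy in electronic energy between the minima at the two ends of the path at ωB97M-V/def2-TZVP//B3LYP-D3(BJ)/def2-SVP in the gas phase. The calculation adds a -26.9 kcal/mol reaction energy in electronic energy between the separate, relaxed molecules of the two sides at ωB97M-V/def2-TZVP//B3LYP-D3(BJ)/def2-SVP in the gas phase. The blind forecast of -16.0 kcal/mol for the reaction energy in electronic energy between the separate, relaxed molecules of the two sides at ωB97M-V/def2-TZVP//B3LYP-D3(BJ)/def2-SVP in the gas phase came out 10.9 kcal/mol too high.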